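In `O=C(C(F)(F)F)[C:1]#[N+:6][S-:7].CO[C@H](C)[CH:2]=[O:8]>>CO[C@H](C)[C@@H:2]1[S:7][N:6]=[C:1](C(=O)C(F)(F)F)[O:8]1`, no bond is lost outright, and the bonds to be made are C1-O8 and S7-C2. The step drawn here, read from left to right, is a 1,3-dipolar cycloaddition of a nitrile sulfide to a carbonyl group. The left side holds two separate molecules. The first, `O=C([C:1]#[N+:6][S-:7])C(F)(F)F`, is the nitrile sulfide. In it, C1 is triple-bonded to N6, N6 carries a formal positive charge, and the terminal S7 carries a formal negative charge. The trifluoroacetyl group, a ketone carbonyl bearing a trifluoromethyl group, stands on C1. The second molecule, `CO[C@H](C)[CH:2]=[O:8]`, is an aldehyde, and its carbonyl group consists of C2 and O8. Besides the aldehyde hydrogen, C2 bears a stereocentre carrying a methoxy group and a methyl group. The right side is a single molecule, `CO[C@H](C)[C@H:2]1[O:8][C:1](C(=O)C(F)(F)F)=[N:6][S:7]1`, built around a five-membered ring. The ring runs from O8 through C1, N6 and S7 to C2, and from there back to O8. The orientation as drawn pairs the carbon end of the nitrile sulfide with the aldehyde oxygen, and its sulfur end with the aldehyde carbon. The new bond C1-O8 closes one side of the ring, and the new bond S7-C2 closes the other. O8-C2 drops to a single bond. C1-N6, triple on the left, is drawn double on the right. The product is drawn with no formal charge on N6 or S7. In the product, C2 is a new stereocentre, and the drawing gives it one configuration. Both reaction energies are differences between the separate, relaxed molecules of the two sides, product side less reactant side; energies, geometries and harmonic frequencies alike come from B3LYP-D3(BJ)/def2-SVP, gas phase; throughout this class two molecules become one; each species counts as an ideal gas at 1 atm, 298.15 K. A correction of +18.1 kcal/mol leads from this step's reaction energy of -37.3 kcal/mol in electronic energy to -19.2 kcal/mol in free energy. The entropy term alone comes to +15.4 kcal/mol: the product is one molecule where two moved and turned freely, and that motion is now vibration; the remaining +2.7 kcal/mol of the correction comes from zero-point energy and thermal enthalpy. For the 22,021 computed steps of whatever class in which two molecules become one, the largest with 28 non-hydrogen atoms, the median of the corrections is +18.1 kcal/mol and four in five fall between +16.1 kcal/mol and +19.7 kcal/mol; for a similar step of a class not counted here: add 18.1 kcal/mol to its electronic reaction energy; margin 2.0 kcal/mol. That count is mostly of cycloadditions, though, and a whole class of any kind can lie outside its margin, often at about 15 kcal/mol. The 63 steps counted for this class have their median correction at +17.1 kcal/mol, and four in five of the corrections lie between +15.7 kcal/mol and +18.1 kcal/mol; the step told here stands at the upper end of that range. The finer rule puts the reaction energy in free energy of a further step of the class at its electronic reaction energy plus 17.1 kcal/mol, margin 1.4 kcal/mol (how far that range reaches from its median); both margins are on the correction between the two kinds of energy, neither on the level's own error. On this step the rule by the count of molecules gives -19.2 kcal/mol, which is the computed value to the tenth. By the class's rule the estimate is -37.3 kcal/mol plus 17.1 kcal/mol, or -20.2 kcal/mol: a gap of 1.0 kcal/mol to the computed -19.2 kcal/mol, inside that rule's margin of 1.4 kcal/mol; here the coarser rule comes nearer. This step's electronic reaction energy is better taken from ωB97M-V/def2-TZVP, which on the same geometries gives -47.4 kcal/mol.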